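Which bonds must be made and broken in `F/[C:8](=[CH:9]/[CH:1]=[CH:11]\[CH:7]=[CH2:2])[CH2:4]c1ccccc1>>F[C:8](/[CH:9]=[CH:1]\[CH:11]=[CH:7]/[CH3:2])=[CH:4]/c1ccccc1`, and what barrier does the calculation give for this step?

As drawn, from left to right, this step is a [1,7]-sigmatropic hydrogen shift.

H4-C2 forms and H4-C4 breaks: the hydrogen H4 changes its partner from C4 to C2, the two ends of an open chain of seven carbon atoms that runs C4, C8, C9, C1, C11, C7, C2. The reactant is a fluorinated triene that bears a benzyl group. Its three carbon-carbon double bonds are C8-C9, C1-C11 and C7-C2, and the single bonds C9-C1 and C11-C7 join them. C4 is a saturated methylene carbon: it carries H4, a second hydrogen and the phenyl ring, and it is bonded to C8. C8 carries the fluorine atom and no hydrogen. C9, C1, C11 and C7 each carry one hydrogen and no other group. C2 is the terminal methylene carbon, with two hydrogens and its double bond to C7. Neither structure carries a formal charge.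

Along the chain, the bonds alternate in what happens to them. C4-C8 rises to a double bond. C8-C9 drops to a single bond. C9-C1 rises to a double bond. C1-C11 drops to a single bond. C11-C7 rises to a double bond. C7-C2 drops to a single bond. No carbon-carbon bond forms or breaks, and no ring closes. What is new in the product is a methyl group at C2, which holds the former H4, and a double bond between C8, still bearing the fluorine atom, and C4, which now bears one hydrogen and the phenyl ring.

In this class one molecule passes through the saddle point; level, geometries and harmonic frequencies: B3LYP-D3(BJ)/def2-SVP, gas phase; both barriers count from the reactant at its lowest located minimum.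

Added here is the change in zero-point energy, the energy that a molecule's vibrations keep even at absolute zero.

In electronic energy 20.8 kcal/mol, with zero-point energy 17.9 kcal/mol: this reaction's correction comes to -2.9 kcal/mol.

Over 333 counted reactions of the class: a median of -2.6 kcal/mol, -3.0 kcal/mol to -2.2 kcal/mol for four in five.

For a further reaction of the class: its electronic barrier less 2.6 kcal/mol, margin 0.4 kcal/mol: enough in at least four of five counted reactions.

Here: 20.8 kcal/mol less 2.6 kcal/mol leaves 18.2 kcal/mol, against 17.9 kcal/mol computed: 0.3 kcal/mol apart, inside the margin.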